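`C[C-:6]=[N+:1]=NN.[CH4:7]`

The bonds to make are C6-H7 and C6-C7, and the bond to break is C7-H7, in the reaction `C[C-:6]=[N+:1]=NN.[CH4:7]>>C[CH:6](/[N:1]=N\N)[CH3:7]`. Steps of two public data sets, computed anew, with the same pattern of forming, breaking and order-changing bonds between the same elements make up its class.

One molecule is a short open chain, `C[C-:6]=[N+:1]=NN`. It starts with a methyl group on C6. C6 is double-bonded to N1, N1 is double-bonded to a second nitrogen, and that nitrogen carries an amino group. As drawn, C6 has a formal minus charge and N1 a formal plus charge. C6 bears no hydrogen: its only neighbours are the methyl group and N1. The other molecule is methane, `[CH4:7]`, with C7 as its carbon and H7 as the one of its four hydrogens that changes partners. The other three hydrogens stay on C7.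

For anyone used to planning bonds, the job reads plainly: one carbon-hydrogen bond of a simple alkane is opened, and both of its ends land on the same carbon, C6. In the same step, C6-N1 drops to a single bond. The product, `C[CH:6]([CH3:7])/[N:1]=N\N`, has an isopropyl group on N1. C6 now bears the former H7, its original methyl group, C7 as a new methyl group, and N1. The formal charges on C6 and N1 are gone, and N1 keeps its double bond to the second nitrogen, drawn cis, with the isopropyl and amino groups on the same side. At the saddle point, C6, H7 and C7 form a ring of three atoms, and C6-N1 lies outside that ring.

Gas phase, electronic energies, barriers from the separated molecules; the geometries come from B3LYP-D3(BJ)/def2-SVP. This step's barrier is 37.8 kcal/mol at M06-2X/def2-TZVP and 36.8 kcal/mol at ωB97M-V/def2-TZVP: it moves by -1.0 kcal/mol. Over 48 steps of the class, computed alike, that change has a median of +1.0 kcal/mol; its middle eight tenths run from +0.1 kcal/mol to +1.9 kcal/mol: this step lies under the lower end of that span. For a next step of this class computed alike: add the class's median to the barrier at M06-2X/def2-TZVP and allow for 0.9 kcal/mol: in eight of ten or more of these steps the sum lay that near the barrier at ωB97M-V/def2-TZVP. This step's own sum, 38.8 kcal/mol, misses its barrier at ωB97M-V/def2-TZVP by 2.0 kcal/mol: more than the allowance; without the median added the miss is 1.0 kcal/mol; this step is itself among the 48 steps counted.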